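`Brc1ccc([CH2:3][OH:1])cc1.[CH2:4]=[O:8]`

At the reacting carbon C3 of the alcohol sit a hydroxyl group, a para-bromophenyl ring and two hydrogens, and at the reacting carbon C4 of the carbonyl partner sit a doubly bonded oxygen and two hydrogens: `Brc1ccc([CH2:3][OH:1])cc1.[CH2:4]=[O:8]>>Brc1ccc([CH:3]=[O:1])cc1.[OH:8][CH3:4]`. The step drawn here, read from left to right, is an uncatalysed transfer of two hydrogens from an alcohol to a carbonyl group.

The alcohol, `[OH:1][CH2:3]c1ccc(Br)cc1`, is para-bromobenzyl alcohol. Its six-membered benzene ring carries a bromine atom on one carbon and the methylene carbon C3 on the carbon para to it. C3 bears O1, H3 and one further hydrogen that has no label, and O1 bears H1. The two named hydrogens of this molecule thus stand on different atoms, H3 on carbon and H1 on oxygen. The partner, `[CH2:4]=[O:8]`, is formaldehyde: C4 is doubly bonded to O8 and carries two hydrogens, and O8 bears no hydrogen. This molecule has no ring and no carbon substituent.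

Two bonds break, H3-C3 and O1-H1. Two bonds form, H3-C4 and H1-O8. H3 is thus bonded to carbon on both sides of the scheme, to C3 on the left and to C4 on the right. H1 is bonded to oxygen on both sides, to O1 on the left and to O8 on the right. C3-O1 rises to a double bond, and C4-O8 drops to a single bond. The benzene ring and its bromine atom stand unchanged in the drawing.

What is new on the right is a carbonyl group at C3, which now bears O1, the ring and one hydrogen, in para-bromobenzaldehyde, `O=Cc1ccc(Br)cc1`, and a hydroxyl group at O8, in methanol, `[CH3:4][OH:8]`, whose C4 now bears three hydrogens.

Counted from the separated molecules; in this class two molecules meet at the saddle point; all at B3LYP-D3(BJ)/def2-SVP, geometries and harmonic frequencies too, as ideal gases at 298.15 K and 1 atm each. From electronic to Gibbs free energy a barrier adds three changes: zero-point energy, thermal enthalpy, and entropy times minus the temperature. This reaction's barrier: 15.1 kcal/mol in electronic energy, 23.7 kcal/mol in free energy; the correction is +8.6 kcal/mol. Two molecules become one unit at the saddle point, so free motion turns into vibration: the entropy term alone comes to +11.9 kcal/mol. In the 91 reactions counted for this class the median correction is +9.7 kcal/mol, four in five from +8.9 kcal/mol to +10.4 kcal/mol; here it lies under that range. What to try on a further reaction of the class: add 9.7 kcal/mol, allow a margin of 0.8 kcal/mol; at least four cases in five stayed inside that. 15.1 kcal/mol plus 9.7 kcal/mol makes 24.8 kcal/mol; computed: 23.7 kcal/mol; the gap, 1.1 kcal/mol, lies outside the margin.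

How often such an estimate holds was counted on some computed cases of the class; for further cases it may hold less often.

B3LYP-D3(BJ)/def2-SVP puts this step's electronic barrier too low: on the same geometries ωB97M-V/def2-TZVP gives 24.4 kcal/mol.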